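Take the structures as drawn, `FC(F)/[N:4]=[CH:1]/[C:5]1=[C:8]([CH3:3])CCC1>>FC(F)[NH:4]/[CH:1]=[C:5]1/CCC[C:8]1=[CH2:3]`, and start with what sits on the reacting atoms. N4 carries a difluoromethyl group and is double-bonded to C1, a carbon with one hydrogen. C1 is joined to C5, a member of a five-membered carbon ring. C5 is double-bonded to C8, and C8 holds the methyl carbon C3, which carries H3.

What must change? H3-C3 breaks and H3-N4 forms. C3-C8 rises to a double bond and C5-C1 rises to a double bond, while C8-C5 drops to a single bond and C1-N4 drops to a single bond.

As drawn, from left to right, this step is a [1,5] sigmatropic shift of hydrogen from a methyl group, cis to the imine carbon and facing the lone pair of nitrogen, to the nitrogen of a 1-azadiene, giving a dienamine.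

What should such a transfer cost? From the structures one would expect a demanding step, with H3 partially bonded to two atoms at once. The forecaster reasoned that no polar assistance or catalyst would be there to help. The forecaster argued that the nitrogen lone pair would lower the cost somewhat by binding the migrating hydrogen. It still expected a demanding climb.

And the product? The forecaster expected the step to give up a tetrasubstituted ring double bond conjugated with an imine. The forecaster pictured a dienamine with an exocyclic methylene in its place, but mistook this linearly conjugated dienamine for a cross-conjugated one. It argued that the difluoromethyl group would weaken the usual enamine stabilisation. The forecaster concluded that the step should be endothermic.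

To put a number on the climb, fix the convention: unless something else is named, an energy here is an electronic energy at ωB97M-V/def2-TZVP on geometries from B3LYP-D3(BJ)/def2-SVP in the gas phase and a barrier is counted from the reactant at its lowest located minimum. The calculation finds a 33.9 kcal/mol barrier above the reactant at its lowest located minimum, in electronic energy at ωB97M-V/def2-TZVP//B3LYP-D3(BJ)/def2-SVP in the gas phase. The blind forecast of 37.0 kcal/mol for the barrier in electronic energy above the reactant at its lowest located minimum at ωB97M-V/def2-TZVP//B3LYP-D3(BJ)/def2-SVP in the gas phase turned out 3.1 kcal/mol too high.

Does that figure depend on the method? Compare the methods on one set of structures: with the saddle point and the minima on both sides kept as optimised at B3LYP-D3(BJ)/def2-SVP, the barrier in electronic energy above the reactant at its lowest located minimum in the gas phase comes to 30.0 kcal/mol at B3LYP-D3(BJ)/def2-SVP, 34.1 kcal/mol at B3LYP-D3(BJ)/6-31G(d), 33.8 kcal/mol at M06-2X/def2-TZVP and 33.9 kcal/mol at ωB97M-V/def2-TZVP. Now take each change on its own. In electronic energy in the gas phase, the change from B3LYP-D3(BJ)/def2-SVP to B3LYP-D3(BJ)/6-31G(d)//B3LYP-D3(BJ)/def2-SVP raises the barrier, counted from the reactant at its lowest located minimum, by 4.1 kcal/mol. In electronic energy in the gas phase, the change from B3LYP-D3(BJ)/def2-SVP to M06-2X/def2-TZVP//B3LYP-D3(BJ)/def2-SVP raises the barrier, counted from the reactant at its lowest located minimum, by 3.8 kcal/mol.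

What does a surrounding solvent do? At B3LYP-D3(BJ)/def2-SVP, in electronic energy, a conductor-like polarizable continuum model of acetonitrile in place of the gas phase moves the barrier, counted from the reactant at its lowest located minimum, by 1.0 kcal/mol: the two values count as about the same. Next, at B3LYP-D3(BJ)/def2-SVP, in electronic energy, the SMD (solvation model based on density) continuum model of acetonitrile in place of the gas phase moves the barrier, counted from the reactant at its lowest located minimum, by 0.7 kcal/mol: the two values count as about the same. Go to the second solvent: at B3LYP-D3(BJ)/def2-SVP, in electronic energy, a conductor-like polarizable continuum model of toluene in place of the gas phase moves the barrier, counted from the reactant at its lowest located minimum, by 0.5 kcal/mol: the two values count as about the same. Then, at B3LYP-D3(BJ)/def2-SVP, in electronic energy, the SMD (solvation model based on density) continuum model of toluene in place of the gas phase moves the barrier, counted from the reactant at its lowest located minimum, by 0.2 kcal/mol: the two values count as about the same.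

Where does the step lead? The path has a reaction energy that comes to 4.2 kcal/mol between the minima at the two ends of the path, in electronic energy at ωB97M-V/def2-TZVP//B3LYP-D3(BJ)/def2-SVP in the gas phase. It also has a reaction energy that comes to 4.0 kcal/mol between the minima at the two ends of the path, in electronic energy at B3LYP-D3(BJ)/def2-SVP in the gas phase. The step has a reaction energy that comes to 6.8 kcal/mol between the reactant and the product, each at its lowest located minimum, in electronic energy at ωB97M-V/def2-TZVP//B3LYP-D3(BJ)/def2-SVP in the gas phase. The blind forecast of 6.0 kcal/mol for the reaction energy in electronic energy between the reactant and the product, each at its lowest located minimum at ωB97M-V/def2-TZVP//B3LYP-D3(BJ)/def2-SVP in the gas phase turned out 0.8 kcal/mol too low, which counts as a hit.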